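`C1CC1[N+:8](=[CH2:9])[O-:7].C[C:6]#[C:4]c1c(F)c(F)c(F)c(F)c1F`

Both reactions start from one and the same molecule, `C1CC1[N+:8](=[CH2:9])[O-:7]`, in which C9 is doubly bonded to N8, N8 bears a cyclopropyl group and a formal positive charge, and O7 bears a formal negative charge. Both also use an alkyne with a methyl group on C6 and an aryl group on C4. The pentafluorophenyl case is drawn as `C1CC1[N+:8](=[CH2:9])[O-:7].C[C:6]#[C:4]c1c(F)c(F)c(F)c(F)c1F>>C[C:6]1=[C:4](c2c(F)c(F)c(F)c(F)c2F)[CH2:9][N:8](C2CC2)[O:7]1`. Two bonds form, C9-C4 and O7-C6, and the new ring consists of the five atoms C6, C4, C9, N8 and O7. C9-N8 drops to a single bond and C4-C6 drops from a triple to a double bond in the same step.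

The one change lies in the aryl group on C4: pentafluorophenyl in `C[C:6]#[C:4]c1c(F)c(F)c(F)c(F)c1F` and 3,5-difluorophenyl in `C[C:6]#[C:4]c1cc(F)cc(F)c1`. Three ring positions carry fluorine in the first alkyne and hydrogen in the second. The varied group is attached directly to C4, an atom that acquires a new bond, and C6 is the neighbour of that atom. Three questions are open. How high is the barrier in each member? How do the two new bonds stand at each transition state? Where does each path end?

For the energies, the level is ωB97M-V/def2-TZVP//B3LYP-D3(BJ)/def2-SVP in the gas phase, the energies are given in electronic energy and a barrier is counted from the complex of the two partners, unless something else is named. In the calculation, going from the pentafluorophenyl member to the 3,5-difluorophenyl member raises the barrier in electronic energy above the complex of the two partners at ωB97M-V/def2-TZVP//B3LYP-D3(BJ)/def2-SVP in the gas phase by 1.7 kcal/mol, from 18.4 kcal/mol to 20.1 kcal/mol.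

Now the transition states, where the charges are IAO charges and the bond orders are of Wiberg's kind, in the IAO basis, at B3LYP-D3(BJ)/def2-SVP. The bond to begin with is C9-C4, at the carbon that bears the varied group, and the bond to set beside it is O7-C6. How do these two compare within each member? At the transition state of the pentafluorophenyl member, C9-C4 and O7-C6 are about equally far along, and C9-C4 and O7-C6 are about equally far along at the transition state of the 3,5-difluorophenyl member. Where on the path do these structures lie? The transition state is early in both members.

Next the members go side by side at C4, C6, C9 and O7: the two members are about the same in the share of its change in bond order that C9-C4 has made, the share of its change in bond order that O7-C6 has made, the charge on C9, the charge on O7, the charge on C4 and the charge on C6, all at the transition state.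

The paths end at `C[C:6]1=[C:4](c2c(F)c(F)c(F)c(F)c2F)[CH2:9][N:8](C2CC2)[O:7]1` and `C[C:6]1=[C:4](c2cc(F)cc(F)c2)[CH2:9][N:8](C2CC2)[O:7]1`, each with its aryl group still on C4. For these two end points, the reaction energy in electronic energy between the minima at the two ends of the path at ωB97M-V/def2-TZVP//B3LYP-D3(BJ)/def2-SVP in the gas phase for the pentafluorophenyl member, -42.9 kcal/mol, is lower than that for the 3,5-difluorophenyl member, -41.8 kcal/mol.

How far does the barrier difference hang on the method used for the energy? The calculation also gives a barrier for the pentafluorophenyl member of 16.1 kcal/mol in electronic energy above the complex of the two partners at B3LYP-D3(BJ)/def2-SVP in the gas phase, alongside a barrier for the 3,5-difluorophenyl member of 18.4 kcal/mol in electronic energy above the complex of the two partners at B3LYP-D3(BJ)/def2-SVP in the gas phase.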